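`[CH:7]#[CH:9].N#CC[S:6][OH:2]`

Let's begin with what is drawn on the board. The sulfur S6 carries a methylene bearing the cyano group on one side and O2 on the other, and O2 carries H2. The two alkyne carbons, C7 and C9, carry nothing but their own hydrogens. Here is the step as drawn: `[CH:7]#[CH:9].N#CC[S:6][OH:2]>>N#CC[S@@:6]([CH:9]=[CH2:7])=[O:2]`. As drawn, from left to right, this step is a syn addition of a sulfenic acid to an alkyne over five centres, giving the vinyl sulfoxide. Reading the two sides atom by atom, two bonds form, C7-H2 and C9-S6, and O2-H2 breaks. C7-C9 is drawn triple on the left and double on the right, and S6-O2 goes from single to double.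

Now to the calculation. We have the saddle point and the minima on both sides from an optimisation at B3LYP-D3(BJ)/def2-SVP in the gas phase, and every other level is a single point on those structures. So we put two questions on the board. How high is the barrier at the geometry's own level? And how far does the number differ from level to level, for the barrier and for the reaction energy?

Energies are given in electronic energy at B3LYP-D3(BJ)/def2-SVP in the gas phase and a barrier is counted from the separated molecules, unless something else is named. The saddle point of this step comes out with a 10.4 kcal/mol barrier at B3LYP-D3(BJ)/def2-SVP in the gas phase, in electronic energy, above the separated molecules. For the whole step we write down a reaction energy of -27.3 kcal/mol at B3LYP-D3(BJ)/def2-SVP in the gas phase, in electronic energy, between the separate, relaxed molecules of the two sides.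

Let's take the other levels in the order their names suggest: the family of the geometry's own level, with one basis set and then the other, and after that the remaining names one at a time.

Beside our first entry we write a 15.3 kcal/mol barrier at B3LYP/def2-SVP//B3LYP-D3(BJ)/def2-SVP in the gas phase, in electronic energy, above the separated molecules. The same column carries a reaction energy of -22.7 kcal/mol at B3LYP/def2-SVP//B3LYP-D3(BJ)/def2-SVP in the gas phase, in electronic energy, between the separate, relaxed molecules of the two sides. Set against B3LYP-D3(BJ)/def2-SVP, B3LYP/def2-SVP//B3LYP-D3(BJ)/def2-SVP raises the barrier, counted from the separated molecules, by 4.9 kcal/mol; both barriers are in electronic energy in the gas phase.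

The other basis set brings us to a 14.6 kcal/mol barrier at B3LYP/6-31G(d)//B3LYP-D3(BJ)/def2-SVP in the gas phase, in electronic energy, above the separated molecules. Its column carries a reaction energy of -29.2 kcal/mol at B3LYP/6-31G(d)//B3LYP-D3(BJ)/def2-SVP in the gas phase, in electronic energy, between the separate, relaxed molecules of the two sides. Set against B3LYP-D3(BJ)/def2-SVP, B3LYP/6-31G(d)//B3LYP-D3(BJ)/def2-SVP raises the barrier, counted from the separated molecules, by 4.2 kcal/mol; both barriers are in electronic energy in the gas phase.

The next name on our list gives a 19.4 kcal/mol barrier at M06-2X/6-311+G(d,p)//B3LYP-D3(BJ)/def2-SVP in the gas phase, in electronic energy, above the separated molecules. Beneath it goes a reaction energy of -20.2 kcal/mol at M06-2X/6-311+G(d,p)//B3LYP-D3(BJ)/def2-SVP in the gas phase, in electronic energy, between the separate, relaxed molecules of the two sides. Set against B3LYP-D3(BJ)/def2-SVP, M06-2X/6-311+G(d,p)//B3LYP-D3(BJ)/def2-SVP raises the barrier, counted from the separated molecules, by 9.0 kcal/mol; both barriers are in electronic energy in the gas phase.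

Then we come to an 8.5 kcal/mol barrier at PBE0-D3(BJ)/def2-TZVP//B3LYP-D3(BJ)/def2-SVP in the gas phase, in electronic energy, above the separated molecules. Beneath it we note a reaction energy of -38.6 kcal/mol at PBE0-D3(BJ)/def2-TZVP//B3LYP-D3(BJ)/def2-SVP in the gas phase, in electronic energy, between the separate, relaxed molecules of the two sides. Set against B3LYP-D3(BJ)/def2-SVP, PBE0-D3(BJ)/def2-TZVP//B3LYP-D3(BJ)/def2-SVP lowers the barrier, counted from the separated molecules, by 1.9 kcal/mol; both barriers are in electronic energy in the gas phase.

The final column opens with a 16.0 kcal/mol barrier at ωB97X-D/def2-TZVP//B3LYP-D3(BJ)/def2-SVP in the gas phase, in electronic energy, above the separated molecules. Under that entry stands a reaction energy of -33.1 kcal/mol at ωB97X-D/def2-TZVP//B3LYP-D3(BJ)/def2-SVP in the gas phase, in electronic energy, between the separate, relaxed molecules of the two sides. Set against B3LYP-D3(BJ)/def2-SVP, ωB97X-D/def2-TZVP//B3LYP-D3(BJ)/def2-SVP raises the barrier, counted from the separated molecules, by 5.6 kcal/mol; both barriers are in electronic energy in the gas phase.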